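How high is the barrier when this nitrile oxide adds to this nitrile, and what margin belongs on that figure for a further reaction?

In `FC(F)(F)[C:8]#[N+:3][O-:5].CN(c1ccccc1)[C:7]#[N:1]>>CN(c1ccccc1)[c:7]1[o:5][n:3][c:8](C(F)(F)F)[n:1]1`, a trifluoromethyl group sits on C8, and a nitrogen bearing a methyl group and a phenyl group sits on C7. The step drawn here, read from left to right, is a 1,3-dipolar cycloaddition of a nitrile oxide to a nitrile.

Let us read the two molecules one at a time. In the left-hand molecule, C8 is triple-bonded to N3. N3 bears a formal positive charge, and O5, joined to N3 by a single bond, bears a formal negative charge. The reacting atoms of this molecule make a chain of three: C8, N3 and O5, with the trifluoromethyl group on the carbon end and no further group on the oxygen end.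

In the right-hand molecule, C7 is triple-bonded to N1, and N1 is a terminal atom with no further group on it. This molecule carries no formal charges. The nitrogen on C7, with its methyl and phenyl groups, has no part in any bond that changes in the drawn step, and the same goes for the trifluoromethyl group on C8.

Now, which bonds change? Match the ends of the chain to the two atoms of the nitrile. Two bonds form. C8-N1 forms, joining the carbon end of the chain to the terminal nitrogen of the nitrile. O5-C7 forms, joining the oxygen end to the nitrile carbon. Inside the left-hand molecule, C8-N3 drops to a double bond, and inside the right-hand molecule, N1-C7 drops to a double bond. N3-O5 is drawn single on both sides of the arrow.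

The product holds a new ring, running from C7 through O5, N3, C8 and N1 back to C7, and it is drawn with no formal charges. C8 now bears the trifluoromethyl group, N3 and N1, and C7 bears O5, N1 and the nitrogen with the methyl and phenyl groups.

Counted from the separated molecules; in this class two molecules meet at the saddle point; all at B3LYP-D3(BJ)/def2-SVP, geometries and harmonic frequencies too, as ideal gases at 298.15 K and 1 atm each. A Gibbs free energy of activation adds to the electronic barrier the changes in zero-point energy, thermal enthalpy and, times minus the temperature, entropy. This reaction's barrier: 8.1 kcal/mol in electronic energy, 20.3 kcal/mol in free energy; the correction is +12.2 kcal/mol. By itself the entropy term is +12.1 kcal/mol: two molecules that moved freely are one unit at the saddle point, and that motion is now vibration. Over 56 counted reactions of the class: a median of +12.7 kcal/mol, +11.7 kcal/mol to +13.6 kcal/mol for four in five; here it lies inside that range. A margin of 1.0 kcal/mol around the electronic barrier plus 12.7 kcal/mol took in at least four in five of these reactions: keep it for a further reaction. 8.1 kcal/mol plus 12.7 kcal/mol makes 20.8 kcal/mol; computed: 20.3 kcal/mol; the gap, 0.5 kcal/mol, lies inside the margin.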